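A: The forecaster saw only the drawn structures, the list of bonds that change, the method and the medium. It saw nothing that came out of the calculation. The reactant is `CC/[C:2](=[CH:4]/[CH:8]=[CH2:1])[CH:7]=[CH2:6]`, a triene with an ethyl group on C2, and the product is `CC[C:2]1=[CH:7][CH2:6][CH2:1][CH:8]=[CH:4]1`, a six-membered ring.

B: What do the drawings alone fix?

A: C1-C6 forms and closes the ring. No bond breaks. C8-C4 and C2-C7 rise to double bonds. C1-C8, C4-C2 and C7-C6 drop to single bonds. C1 and C6 are methylene ends on both sides of the arrow.

B: How did the forecaster get from there to a barrier?

A: The forecaster reasoned that this is a thermal ring closure of a conjugated triene with six electrons in play. It reasoned that the two vinyl groups lie on the same side of the middle double bond, so that the two ends could approach one another. The ethyl group was expected to matter only mildly, since the forecaster thought that an inner carbon takes no direct part in the new bond. The barrier should therefore lie close to that of the unsubstituted triene, in the forecaster's view.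

B: And the geometry at the saddle point?

A: The forecaster expected the two ends to be still well apart there, with partial bonding through the pi system. It reasoned that heat is released when a pi bond becomes a sigma bond, yet that the ends would remain separated. The forecaster concluded that the transition state would be central.

B: Then the geometry comes next. Where do the ends stand?

A: The optimised saddle point has a single imaginary frequency of 571i cm-1 and shows a C1-C6 distance of 2.26 Å at the transition state. On that separation, the forecast of 2.15 Å for C1-C6 was 0.11 Å too short, which counts as a hit. For scale, the closed ring has a C1-C6 distance of 1.53 Å at the product end of the path.

B: A length says nothing yet about the other five bonds. How are the bonds counted?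

A: A convention is needed here: by bond order is meant the Wiberg bond order in the IAO basis, by charge the IAO charge, at B3LYP-D3(BJ)/def2-SVP. The new bond shows a C1-C6 bond order of 0.42 at the transition state, and C1-C6 has made 41% of its change in bond order. The two bonds heading for double show a C8-C4 bond order of 1.43 and a C2-C7 bond order of 1.39. The three heading for single show a C1-C8 bond order of 1.48, a C4-C2 bond order of 1.40 and a C7-C6 bond order of 1.49.

B: Does the path pause anywhere?

A: In the calculation the path runs in one stage. As to where the saddle point lies along it, the blind forecast that the transition state would be central holds: the saddle point is central.

B: Do the ends take up charge?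

A: C1 carries -0.28 e on C1 at the reactant end of the path and -0.27 e on C1 at the transition state. C6 carries -0.28 e on C6 at the reactant end of the path and -0.27 e on C6 at the transition state.

B: Now the energies. On what footing?

A: For all of them, the level is ωB97M-V/def2-TZVP//B3LYP-D3(BJ)/def2-SVP in the gas phase and the energies are given in enthalpy, unless something else is named; a barrier is counted from the reactant at its lowest located minimum. The closure comes with a reaction energy of -19.5 kcal/mol in enthalpy between the separate, relaxed molecules of the two sides at ωB97M-V/def2-TZVP//B3LYP-D3(BJ)/def2-SVP in the gas phase.

B: And how high is the climb?

A: The calculation finds a 28.9 kcal/mol barrier in enthalpy above the reactant at its lowest located minimum at ωB97M-V/def2-TZVP//B3LYP-D3(BJ)/def2-SVP in the gas phase. The blind forecast of 29.0 kcal/mol for the barrier in enthalpy above the reactant at its lowest located minimum at ωB97M-V/def2-TZVP//B3LYP-D3(BJ)/def2-SVP in the gas phase was 0.1 kcal/mol too high, which counts as a hit.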